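We begin at what looks like a fork. Two molecules stand on the board, the ketone `C=C[C:5]([CH:6]=[CH2:1])=[O:3]` and the alkene `C/[CH:4]=[CH:2]/C`, and both paths start from this one pair. Path 1 is drawn as `C=C[C:5]([CH:6]=[CH2:1])=[O:3].C/[CH:4]=[CH:2]/C>>C=C[C:5]1=[CH:6][CH2:1][C@@H:4](C)[C@H:2](C)[O:3]1`. Path 2 is drawn as `C=C[C:5]([CH:6]=[CH2:1])=[O:3].C/[CH:4]=[CH:2]/C>>C=C[C:5]1=[CH:6][CH2:1][C@H:4](C)[C@@H:2](C)[O:3]1`. The products drawn are mirror images, and the two paths are one and the same reaction, which gives both enantiomers; any gap between the paths' numbers comes only from the shapes of the structures computed, not from the hand drawn.

Let us read these two lines slowly. The ketone offers a chain of four atoms: C1, the terminal methylene of one vinyl arm; C6, its neighbour; C5, the carbonyl carbon; and O3, the carbonyl oxygen. The alkene offers the two carbons of its double bond, C4 and C2, each with one methyl group, and the two methyl groups lie trans across that double bond.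

Now the bonds. Two bonds form on each path: C1-C4 joins carbon to carbon, and O3-C2 joins oxygen to carbon. Around them the drawing rearranges. C5-O3 drops to a single bond, C1-C6 drops to a single bond, C4-C2 drops to a single bond, and C6-C5 rises to a double bond. The second vinyl arm on C5 stays as it is drawn and ends up as a substituent on the new ring. That ring holds six atoms, running C1, C6, C5, O3, C2, C4 and back to C1.

Nothing in this list of bonds separates the two paths. Nor do the stereocentres: C4 and C2 both become stereocentres, and the products `C=CC1=CC[C@@H](C)[C@H](C)O1` and `C=CC1=CC[C@H](C)[C@@H](C)O1` carry opposite configurations at both of them, but the hand drawn for each path is arbitrary.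

That leaves us with some open questions. How long are the two forming bonds at each transition state? How high is each barrier? Do the two barriers stand apart at all? And where do the two transition states differ from each other?

We take the geometries to begin with. On both paths the reacting atoms form a ring of six atoms at the transition state. The optimised structure on path 1 shows 2.06 Å for C1-C4 and 2.15 Å for O3-C2 at the transition state of path 1. The optimised structure on path 2 shows 2.01 Å for C1-C4 and 2.21 Å for O3-C2 at the transition state of path 2.

Next we need the height of each pass, and with it a convention: unless something else is named, barriers are counted from the separated molecules and given in electronic energy, in the gas phase, at ωB97M-V/def2-TZVP//B3LYP-D3(BJ)/def2-SVP. Both paths start from the pair on the board. In the calculation, the barrier in electronic energy above the separated molecules at ωB97M-V/def2-TZVP//B3LYP-D3(BJ)/def2-SVP in the gas phase on path 2, 22.3 kcal/mol, and that on path 1, 21.4 kcal/mol, are about the same. Put as a gap, the barrier in electronic energy above the separated molecules at ωB97M-V/def2-TZVP//B3LYP-D3(BJ)/def2-SVP in the gas phase of path 1 and that of path 2 lie 0.9 kcal/mol apart, which counts as about the same. For the verdict, path 1 and path 2 lie too close to name a winner between the transition states computed for this one reaction.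

We can still compare the two saddle points bond by bond. The carbon-carbon contact comes up for inspection now: C1-C4 at the transition state of path 2, 2.01 Å, is shorter than that bond at the transition state of path 1, 2.06 Å. Then the contact to oxygen: O3-C2 at the transition state of path 1, 2.15 Å, is shorter than that bond at the transition state of path 2, 2.21 Å.

How do the two new bonds stand against each other within a single path? One convention belongs on the board here: charges are IAO charges and bond orders are Wiberg bond orders in the IAO basis, at B3LYP-D3(BJ)/def2-SVP. Looking at the two bonds in turn, at the transition state of path 1, O3-C2 is less advanced than C1-C4. Over on the other branch, at the transition state of path 2, C1-C4 is further along than O3-C2.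

And where along the reaction coordinate do these saddle points stand? Here the calculation is brief: the transition state is early in both paths.

What about the charges on the four atoms that take part in the new bonds? For these atoms, the two paths are about the same in the charge on C1, the charge on O3, the charge on C4 and the charge on C2, all at the transition state.

We turn to the far end of the two paths, where the products stand. There, the reaction energy in electronic energy between the separate, relaxed molecules of the two sides at ωB97M-V/def2-TZVP//B3LYP-D3(BJ)/def2-SVP in the gas phase on path 2, -33.9 kcal/mol, and that on path 1, -33.9 kcal/mol, are about the same.

One more pair of barriers belongs on the board beside the others: the barrier in electronic energy above the separated molecules at B3LYP-D3(BJ)/def2-SVP in the gas phase on path 2, 16.1 kcal/mol, is higher than that on path 1, 14.6 kcal/mol.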